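The forecaster's first thought on seeing the structures was that a methyl group would have to change hands between two carbons. Before going into that, here is what is drawn. The reactants are `C[CH:8]=[CH2:5]` and `C=N[CH:6]([OH:9])[CH3:4]`; the products are `C=N[CH:6]=[O:9]` and `C[CH:8]([CH3:5])[CH3:4]`. In the reactant with the hydroxyl group, C6 carries the oxygen O9, the methyl carbon C4 and the imine nitrogen, and H9 sits on O9. In the alkene, C5 is the terminal carbon and C8 the internal one. Between reactants and products, H9-O9 breaks and C5-H9 forms. Likewise C4-C6 breaks and C8-C4 forms. C6-O9 rises to a double bond, and C8-C5 drops to a single bond. At the saddle point the reacting atoms form a ring of six atoms.

The forecaster reasoned that a methyl carbon sitting between two carbon partners would be roughly five-coordinate. It reasoned that the overlap of such a carbon with both partners would be poor. The barrier was therefore expected to be very high, above what a transfer of two hydrogens would cost. The forecaster judged that the alkene would offer no help, since nothing on it should make it ready to accept the incoming groups. It thought that the imine nitrogen on C6 might ease things slightly by conjugation with the developing carbonyl group. For the geometry, the forecaster pictured the methyl group between C6 and C8 with both partial bonds strongly stretched. It expected the breaking bond to be clearly elongated and the forming bond to be the longer of the two. The forecaster assumed that energy would be released overall, since an alkene pi bond would be traded for a carbonyl pi bond. With both methyl bonds stretched and that release in mind, the forecaster judged that the transition state would be central.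

The energies are electronic energies at B3LYP-D3/TZVP in the gas phase, each side as the set optimised it, each molecule on its own: the energies and the saddle point come from the RGD1 data set, which assigned the saddle point to this reaction with a trained classifier and reports no path followed from it at a DFT level. Ours are the bond orders (Wiberg, IAO basis) and the IAO charges, at B3LYP-D3(BJ)/def2-SVP on the set's geometries.

The methyl group comes up at once, being the part that the whole estimate hung on. On the side that it leaves, the optimised saddle point has C4-C6 at 2.04 Å at the transition state. The forecast of 2.10 Å for C4-C6 came out 0.06 Å too long, which counts as a hit. On the side of the alkene, the same structure shows C8-C4 at 2.39 Å. As to that distance, the forecast of 2.30 Å for C8-C4 came out 0.09 Å too short, which counts as a hit. The bond orders of these two contacts come out as C4-C6 with a bond order of 0.53 and C8-C4 with a bond order of 0.37.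

Now the hydrogen. The saddle point places C5-H9 at 1.17 Å and H9-O9 at 1.52 Å. In terms of bond order, the bond order of C8-C4 at the transition state, 0.37, is smaller than that of C5-H9, 0.68, and the bond order of H9-O9 at the transition state, 0.20, is smaller than that of C4-C6, 0.53. The two bonds that only change their order stand at C6-O9 with a bond order of 1.43 at the transition state and C8-C5 with a bond order of 1.25.

How far has each of the four forming and breaking bonds come? For the hydrogen transfer, H9-O9 has made 77% of its change in bond order, and C5-H9 has made 71% of its change in bond order. For the methyl transfer, C4-C6 has made 46% of its change in bond order, and C8-C4 has made 36% of its change in bond order. Setting hydrogen against methyl: at the transition state, C5-H9 is further along than C4-C6, and at the transition state, C8-C4 is less advanced than H9-O9. Over the whole set, the four forming and breaking bonds have made 58% of their change in bond order on average at the transition state. On the look of the saddle point, the blind forecast that the transition state would be central holds: this is a central transition state.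

That leaves the energies. For the two sides set against each other, the calculation finds a reaction energy that comes to -15.5 kcal/mol. The way back has a 91.0 kcal/mol reverse barrier above the separate products. In the forward direction the computed result is a 75.5 kcal/mol barrier above the separate reactants. The blind forecast of 80.0 kcal/mol for the barrier came out 4.5 kcal/mol too high. A second calculation, at the more reliable ωB97M-V/def2-TZVP//B3LYP-D3(BJ)/def2-SVP and with each molecule at its lowest located minimum, gives this step a forward barrier of 83.5 kcal/mol.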